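The drawing of `[CH:6]#[N+:9][CH2-:2].CN(C)[CH:4]=[CH2:8]>>CN(C)[C@@H:4]1[CH:6]=[N:9][CH2:2][CH2:8]1` already says which groups stand at the reacting atoms. In `CN(C)[CH:4]=[CH2:8]`, C4 carries the dimethylamino group directly on the double bond, and C8 is the methylene end of that double bond, with two hydrogens and no other group. In `[CH:6]#[N+:9][CH2-:2]`, three heavy atoms form an unbranched chain. C6 at one end bears a single hydrogen and is triply bonded to N9; N9 bears the formal positive charge and is singly bonded to C2; C2, the methylene end, bears the formal negative charge. Each end of the chain thus holds hydrogen as its sole substituent, and the dimethylamino group on C4 is the one substituent other than hydrogen among the four carbons that must join.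

The two ends of the chain meet the two ends of the double bond. The product `CN(C)[C@@H:4]1[CH:6]=[N:9][CH2:2][CH2:8]1` shows how the pairing runs: C6 is bonded to C4, the carbon with the amino group, and C2 is bonded to C8, the methylene end of the alkene. So two bonds form in this step, C6-C4 and C2-C8, and C4-C8 drops to a single bond and C6-N9 to a double bond. The product is a five-membered ring that runs C4, C6, N9, C2, C8 and back to C4. It holds one carbon-nitrogen double bond, and C2 and C8 are adjacent methylene groups within it. No atom of the drawn product bears a formal charge, and C4 is a stereocentre with the dimethylamino group, one hydrogen, C6 and C8 around it. What remains is the height of the barrier on the way to this product.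

Each number in a solvent rests on single points at the gas-phase geometries, in electronic energy at B3LYP-D3(BJ)/def2-SVP, and is set against the gas phase; the barrier is counted from the complex of the two partners; up to 0.5 kcal/mol counts as about the same. The calculation finds a barrier of 11.8 kcal/mol in the gas phase for this step. The step in question links C6 to C4 and C2 to C8. Acetonitrile raises the barrier by 1.0 kcal/mol in the conductor-like model and raises it by 0.6 kcal/mol in SMD. The dimethylamino group stays on C4 from reactant to product. Toluene raises the barrier by 0.6 kcal/mol in the conductor-like model and raises it by 0.2 kcal/mol in SMD: the second counts as about the same as in the gas phase. Acetonitrile and toluene leave the barrier about where the other does, 0.4 kcal/mol apart, both in the conductor-like model. The nitrogen of the dimethylamino group is no part of the product ring. Charges are IAO charges. The labelled atoms are C6, N9 and C2 of the chain and C4 and C8 of the alkene; at them C6-C4 and C2-C8 form, C4-C8 drops to a single bond and C6-N9 drops to a double bond. The labelled atoms bear about as much charge, whatever its sign, at the transition state as at the reactant end of the path. Take 100 steps computed alike whose labelled atoms bear about as much charge, signs aside, at the transition state: acetonitrile in the conductor-like model lowers the barrier in 51 of them, leaves it about the same in 33 and raises it in 16; this step is among the 16 with the higher barrier; in SMD acetonitrile raises this step's barrier.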